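`Fc1ccc([C:7]#[N+:3][O-:1])cc1.O=C[C:5](Cl)=[CH2:2]`

Two bonds have to be made: C7-C5 forms and O1-C2 forms. No bond is broken outright. One partner is `Fc1ccc([C:7]#[N+:3][O-:1])cc1`, in which O1 carries a formal negative charge, N3 a formal positive charge, and C7 is tied to N3 by a triple bond and bears the fluorophenyl ring. The other partner is `O=C[C:5](Cl)=[CH2:2]`, whose C5 carries the chlorine and the aldehyde group while C2 is a plain methylene end.

What does the product look like? It is `O=C[C@:5]1(Cl)[C:7](c2ccc(F)cc2)=[N:3][O:1][CH2:2]1`. O1, N3, C7, C5 and C2 now make up a ring of five atoms. C7-N3 drops to a double bond, and C5-C2 drops to a single bond. C5 has become a stereocentre with four different neighbours. At the transition state the reacting atoms form a ring of five atoms, with the aldehyde carbonyl group s-cis to the reacting C5-C2 double bond.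

Three questions are open. How does the path run between the two ends? Where on it does the transition state lie? And how high is it?

Some conventions are needed to follow the two new bonds: by bond order is meant the Wiberg bond order in the IAO basis, by charge the IAO charge. For the energies, what follows is electronic energy at B3LYP-D3(BJ)/def2-SVP in the gas phase wherever nothing else is named, with each barrier counted from the complex of the two partners.

Where do the four ends stand at the reactant end of the path? The distances to look at are those from C7 to C5 and from O1 to C2, and in the calculation at 1% of the stretch of the path in which the bonds change the electronic energy at B3LYP-D3(BJ)/def2-SVP in the gas phase is 6.2 kcal/mol above the complex of the two partners, with C7-C5 at 2.68 Å (bond order 0.03), O1-C2 at 2.41 Å (0.08).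

How is the path shaped from here on? The path runs in one stage.

Where does each new bond reach the middle of its change? For the carbon-carbon contact, C7-C5 reaches half of its change at 60% of the stretch of the path in which the bonds change. For the oxygen-carbon contact, O1-C2 reaches half of its change at 50% of that stretch.

Where is the top of the path? According to the computed profile, the transition state lies at 41% of that stretch. As a verdict on its position, judged by how far the bond changes have come, the transition state is early.

What does the ring look like beyond the top, toward the product end? The same two distances and their bond orders are the things to read, and at 75% of the stretch of the path in which the bonds change the electronic energy at B3LYP-D3(BJ)/def2-SVP in the gas phase is 1.4 kcal/mol below the complex of the two partners, with C7-C5 at 1.88 Å (bond order 0.68), O1-C2 at 1.70 Å (0.75).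

How high is the top itself? The path's own profile has a 15.3 kcal/mol barrier in electronic energy above the complex of the two partners at B3LYP-D3(BJ)/def2-SVP in the gas phase. A single-point energy on the same geometries yields a 16.6 kcal/mol barrier in electronic energy above the complex of the two partners at ωB97M-V/def2-TZVP//B3LYP-D3(BJ)/def2-SVP in the gas phase.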